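What sits on the reacting atoms? In `COC(=O)C[N:9]=[N+:1]=[N-:3]` the two end nitrogens react. N9 carries a methylene group that leads on to the methyl ester, N3 is the open end of the azide, and N1 stands between them. In `c1cc([C:7]#[CH:6])co1` C7 carries the furan ring through its three-position, and C6 carries a hydrogen. The right side of the drawing is `COC(=O)C[n:9]1[n:1][n:3][cH:6][c:7]1-c1ccoc1`. Two new bonds form there: N9-C7 and N3-C6. The furan ends up on C7, next to N9. The new ring of the product holds five atoms, three nitrogens and two carbons.

The step drawn here, read from left to right, is a 1,3-dipolar cycloaddition of an azide to an alkyne.

How high should the climb be, and how much energy should the step release? The forecaster reasoned that the ester would pull on the azide only weakly through the saturated link. The forecaster expected the furan to help the orbital interaction only slightly. The forecaster judged that neither group was strongly activating, so that the barrier should sit where unactivated partners would put it. The forecaster expected the furan near the ester chain to add a small increment to the barrier. The forecaster reasoned that the step should be strongly exothermic because two pi bonds would become two sigma bonds.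

What number belongs to the barrier? Unless the sentence names something else, read every energy as electronic energy at ωB97M-V/def2-TZVP on geometries from B3LYP-D3(BJ)/def2-SVP in the gas phase and every barrier as measured from the separated molecules. For the climb to the saddle point, the calculation finds a barrier that comes to 18.9 kcal/mol in electronic energy above the separated molecules at ωB97M-V/def2-TZVP//B3LYP-D3(BJ)/def2-SVP in the gas phase. The blind forecast of 22.0 kcal/mol for the barrier in electronic energy above the separated molecules at ωB97M-V/def2-TZVP//B3LYP-D3(BJ)/def2-SVP in the gas phase lies 3.1 kcal/mol over the calculated value.

What happens when the kind of energy changes? With zero-point energy included, the saddle point has a barrier that comes to 19.6 kcal/mol in electronic energy with zero-point energy above the separated molecules at ωB97M-V/def2-TZVP//B3LYP-D3(BJ)/def2-SVP in the gas phase. The enthalpy of activation is the heat that must be taken up at constant pressure to carry the starting molecules to the saddle point. For this step the calculation yields a barrier that comes to 19.2 kcal/mol in enthalpy above the separated molecules at ωB97M-V/def2-TZVP//B3LYP-D3(BJ)/def2-SVP in the gas phase. Free energy brings a barrier that comes to 32.2 kcal/mol in free energy (harmonic, 1 atm) above the separated molecules at ωB97M-V/def2-TZVP//B3LYP-D3(BJ)/def2-SVP in the gas phase. A different treatment of the low modes gives a barrier that comes to 33.3 kcal/mol in free energy (low modes after Grimme, 1 atm) above the separated molecules at ωB97M-V/def2-TZVP//B3LYP-D3(BJ)/def2-SVP in the gas phase. A change of standard state gives a barrier that comes to 30.3 kcal/mol in free energy (harmonic, 1 M) above the separated molecules at ωB97M-V/def2-TZVP//B3LYP-D3(BJ)/def2-SVP in the gas phase. The same change of standard state, with the low modes treated the other way, gives a barrier that comes to 31.4 kcal/mol in free energy (low modes after Grimme, 1 M) above the separated molecules at ωB97M-V/def2-TZVP//B3LYP-D3(BJ)/def2-SVP in the gas phase.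

From where is the climb counted? So far the zero has been the separated molecules. The reactant end of the path is a minimum of its own, the complex of the two partners. Counted from there, the saddle point has a barrier that comes to 24.1 kcal/mol in electronic energy above the complex of the two partners at ωB97M-V/def2-TZVP//B3LYP-D3(BJ)/def2-SVP in the gas phase. The free-energy count from that complex has a barrier that comes to 25.1 kcal/mol in free energy (harmonic, 1 atm) above the complex of the two partners at ωB97M-V/def2-TZVP//B3LYP-D3(BJ)/def2-SVP in the gas phase.

Where does the step lead?

The step has a reaction energy of -69.6 kcal/mol in electronic energy between the minima at the two ends of the path at ωB97M-V/def2-TZVP//B3LYP-D3(BJ)/def2-SVP in the gas phase. The step also has a reaction energy of -67.6 kcal/mol in electronic energy between the minima at the two ends of the path at B3LYP-D3(BJ)/def2-SVP in the gas phase. The step shows a reaction energy of -74.8 kcal/mol in electronic energy between the separate, relaxed molecules of the two sides at ωB97M-V/def2-TZVP//B3LYP-D3(BJ)/def2-SVP in the gas phase. The blind forecast of -64.0 kcal/mol for the reaction energy in electronic energy between the separate, relaxed molecules of the two sides at ωB97M-V/def2-TZVP//B3LYP-D3(BJ)/def2-SVP in the gas phase lies 10.8 kcal/mol over the calculated value.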